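Two bonds of `CC[n:7]1[n:2][n:6][c:4](-c2ccccc2)[n:5]1` have to break, C4-N6 and N7-N2, and no bond between separate atoms has to form. The five-membered ring opens at both places. N2 and N6 leave as `[N:2]#[N:6]`, while C4, N5 and N7 stay together as `CC[N-:7][N+:5]#[C:4]c1ccccc1`, with the phenyl group on C4 and the ethyl group on N7. On the product side, N2-N6 and C4-N5 are each drawn as a triple bond, N7 carries a formal negative charge and N5 a formal positive one.

What must be known before any barrier can be read? First, where the structures come from. The saddle point and the minima on both sides were optimised at B3LYP-D3(BJ)/def2-SVP in the gas phase, and every other level here is a single point on those structures. How far does the barrier differ from one level to the next? And how far does the reaction energy? Each number here keeps one convention: the level is B3LYP-D3(BJ)/def2-SVP in the gas phase and the energies are given in electronic energy, unless something else is named; a barrier is counted from the minimum at the reactant end of the path.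

The first thing to test is the dispersion term, taken away while the basis set stays. Set against B3LYP-D3(BJ)/def2-SVP, B3LYP/def2-SVP//B3LYP-D3(BJ)/def2-SVP moves the barrier, counted from the minimum at the reactant end of the path, by 0.4 kcal/mol, which counts as about the same, both in electronic energy in the gas phase. Next the dispersion term is back, and the basis set is the one thing exchanged. Set against B3LYP-D3(BJ)/def2-SVP, B3LYP-D3(BJ)/def2-TZVP//B3LYP-D3(BJ)/def2-SVP lowers the barrier, counted from the minimum at the reactant end of the path, by 3.7 kcal/mol, both in electronic energy in the gas phase. Three further levels remain, all on that same basis set, and each has to be asked in turn. Set against B3LYP-D3(BJ)/def2-SVP, PBE0-D3(BJ)/def2-TZVP//B3LYP-D3(BJ)/def2-SVP raises the barrier, counted from the minimum at the reactant end of the path, by 6.3 kcal/mol, both in electronic energy in the gas phase. That settles one of them, and two remain. Set against B3LYP-D3(BJ)/def2-SVP, ωB97M-V/def2-TZVP//B3LYP-D3(BJ)/def2-SVP raises the barrier, counted from the minimum at the reactant end of the path, by 7.8 kcal/mol, both in electronic energy in the gas phase. Now the last of the three. Set against B3LYP-D3(BJ)/def2-SVP, ωB97X-D/def2-TZVP//B3LYP-D3(BJ)/def2-SVP raises the barrier, counted from the minimum at the reactant end of the path, by 7.9 kcal/mol, both in electronic energy in the gas phase.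

Shifts are only differences, and a sceptic also wants the barriers themselves, in the same order. Keeping the structures of the saddle point and of the minima on both sides as B3LYP-D3(BJ)/def2-SVP gave them, the barrier in electronic energy above the minimum at the reactant end of the path in the gas phase is 44.2 kcal/mol at B3LYP-D3(BJ)/def2-SVP, 44.7 kcal/mol at B3LYP/def2-SVP, 40.5 kcal/mol at B3LYP-D3(BJ)/def2-TZVP, 50.6 kcal/mol at PBE0-D3(BJ)/def2-TZVP, 52.0 kcal/mol at ωB97M-V/def2-TZVP and 52.2 kcal/mol at ωB97X-D/def2-TZVP.

The same question goes to the two ends of the path, where the ring stands at one end and the fragments at the other. What separates them in energy? The level of the geometry itself has a 25.6 kcal/mol reaction energy in electronic energy between the minima at the two ends of the path at B3LYP-D3(BJ)/def2-SVP in the gas phase. With the dispersion term taken away, the step carries a 24.3 kcal/mol reaction energy in electronic energy between the minima at the two ends of the path at B3LYP/def2-SVP//B3LYP-D3(BJ)/def2-SVP in the gas phase. The exchanged basis set brings an 18.9 kcal/mol reaction energy in electronic energy between the minima at the two ends of the path at B3LYP-D3(BJ)/def2-TZVP//B3LYP-D3(BJ)/def2-SVP in the gas phase. The remaining three levels, asked in turn, give a 31.6 kcal/mol reaction energy in electronic energy between the minima at the two ends of the path at PBE0-D3(BJ)/def2-TZVP//B3LYP-D3(BJ)/def2-SVP in the gas phase, then a 27.2 kcal/mol reaction energy in electronic energy between the minima at the two ends of the path at ωB97M-V/def2-TZVP//B3LYP-D3(BJ)/def2-SVP in the gas phase, and then a 27.4 kcal/mol reaction energy in electronic energy between the minima at the two ends of the path at ωB97X-D/def2-TZVP//B3LYP-D3(BJ)/def2-SVP in the gas phase.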